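The forecaster thought at once of a double hydrogen transfer round a ring, with both hydrogens passing in one go. The drawn structures are `C=C` and `[H]/N=C\C=O`, and the whole change reads `[H]/[N:3]=[CH:1]\C=O.[CH2:2]=[CH2:4]>>O=C[CH2:1][NH2:3].[CH:2]#[CH:4]`. The two-carbon molecule hands over H4 and H2. C1-H4 forms and N3-H2 forms, while C4-H4 breaks and C2-H2 breaks. What is left of the hydrogen source is `C#C`, and the other molecule ends as `[NH2:3][CH2:1]C=O`, with the formyl group still attached to C1. At the transition state the reacting atoms form a ring of six.

The forecaster reasoned that turning a carbon-carbon double bond into a triple bond would cost a great deal, since two bonds from carbon to hydrogen would be given up for one weak extra pi bond. It reasoned that adding hydrogen across the carbon-nitrogen double bond would pay back only part of that, and that the formyl group would help without closing the gap. The step was therefore expected to run against the energy, and the forecaster inferred that the transition state would lie toward the product side. The hydrogens were expected to sit closer to their new atoms than to their old ones. The forecaster argued that the bonds from carbon to hydrogen in the hydrogen source would be strong and stiff, so the climb should be hard.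

Now to what the calculation has. For the names used below, partner A is `[CH2:2]=[CH2:4]`, which bears C2, C4, H2 and H4, and partner B is `[H]/[N:3]=[CH:1]\C=O`, which bears C1 and N3. The geometry comes before any energy. The hydrogen going to carbon is H4, and the optimised saddle point has C1-H4 measuring 1.44 Å at the transition state. On that new bond, the forecast of 1.35 Å for C1-H4 was 0.09 Å too short, which counts as a hit. The same hydrogen is still tied to its old carbon, and the structure shows C4-H4 measuring 1.31 Å. The forecast of 1.50 Å for C4-H4 was 0.19 Å too long. The other hydrogen, H2, is found with N3-H2 measuring 1.09 Å and C2-H2 measuring 1.72 Å.

How far has each bond come in terms of bonding? A word on the measure: the bond orders are of Wiberg's kind, in the IAO basis and the charges are IAO charges, at B3LYP-D3(BJ)/def2-SVP. For the hydrogen bound for nitrogen, N3-H2 has covered 81% of the way to its product bond order at the transition state, and C2-H2 has covered 82% of the way to its product bond order. For the hydrogen bound for carbon, C1-H4 has covered 42% of the way to its product bond order, and C4-H4 has covered 46% of the way to its product bond order. On the sequence, along the path C1-H4 lags behind N3-H2. The motion across the saddle point belongs to a single imaginary frequency of 1051i cm-1, and within it C1-H4 makes up 47% of the stretching of the four forming and breaking bonds in the imaginary mode. For the four bonds as a set, on average the four forming and breaking bonds stand at 63% of their change in bond order at the transition state. As to where the saddle point lies on the path, the blind forecast that the transition state would be late holds: the transition state is late.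

Energies need a convention: barriers are counted from the complex of the two partners; unless something else is named they are given in electronic energy, in the gas phase, at ωB97M-V/def2-TZVP//B3LYP-D3(BJ)/def2-SVP. The two ends of the path are linked by a reaction energy in electronic energy between the minima at the two ends of the path at ωB97M-V/def2-TZVP//B3LYP-D3(BJ)/def2-SVP in the gas phase that comes to 13.0 kcal/mol. Splitting the climb between the two molecules, the 88.1 kcal/mol of electronic energy to distort partner A, the 11.4 kcal/mol of electronic energy to distort partner B and the electronic interaction energy of -54.4 kcal/mol between them add up to the barrier of 45.1 kcal/mol in electronic energy above the separated molecules at B3LYP-D3(BJ)/def2-SVP in the gas phase. Counted from the complex, the computed result is a 55.1 kcal/mol barrier in electronic energy above the complex of the two partners at ωB97M-V/def2-TZVP//B3LYP-D3(BJ)/def2-SVP in the gas phase. Against that figure, the blind forecast of 48.0 kcal/mol for the barrier in electronic energy above the complex of the two partners at ωB97M-V/def2-TZVP//B3LYP-D3(BJ)/def2-SVP in the gas phase was 7.1 kcal/mol too low.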